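How much does this one step cost me? I write it out: `[C:5](=O)(C#Cc1ccc(OCc2cccc(c2)-c2ccccc2)cc1)[O-:2].c1c([CH2:8][Br:9])ccc(F)c1>>c1c(ccc(OCc2cccc(-c3ccccc3)c2)c1)C#C[C:5]([O:2][CH2:8]c1ccc(F)cc1)=O.[Br-:9]`. The step is a substitution of halide by a carboxylate.

I read the structures. The substrate ends in a carboxylate, and O2 carries its negative charge. C5 joins O2 to the other oxygen and to a triple bond. The fluorobenzyl bromide offers C8, a methylene carbon between Br9 and a ring that bears fluorine para to C8. One bond forms and one breaks. O2-C8 forms. C8-Br9 breaks, and bromide leaves as an anion.

I have questions now. How long is each of these bonds at the saddle point? How much bond order does each keep or gain there? Does charge move between the partners, and in which direction?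

I take the lengths. The fluorobenzyl bromide has C8-Br9 at 1.98 Å at the reactant end of the path. The saddle point has lengths of 2.12 Å for O2-C8 and 2.45 Å for C8-Br9 in the transition state.

Now I turn to bond orders. Charges and Wiberg bond orders stem from GFN2-xTB. For the two reacting bonds I read an O2-C8 bond order of 0.27 at the saddle point and a C8-Br9 bond order of 0.51. I check the carboxylate too, and find a C5-O2 bond order of 1.37.

Which way does charge go? The substrate has given up charge at the saddle point, and the fluorobenzyl bromide has taken up charge at the saddle point.

That leaves my opening question. The origin of structures and energies is OrbMol v2, a neural network potential. Values are gas-phase free energy (low modes after Grimme, 1 atm and 298 K), counted from the complex of both partners, save where noted. This step has a 14.5 kcal/mol barrier. The path began from a single initial conformer. The potential imitates ωB97M-V in def2-TZVPD.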